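The structures in `CCO[C:9]([CH-:2][N+:10]#[C:3]C)=[C:4](C)[CH3:1]>>CCO/[C:9](=[CH:2]/[N:10]=[CH:3]/C)[C:4](C)=[CH2:1]` show a methyl group on C3 and, at the other end of the chain, C1 as a methyl carbon on C4, which carries a second methyl group. As drawn, from left to right, this step is a [1,6] shift of hydrogen from a methyl group, cis to the dipole on the far carbon of the vinyl group, to the nitrile carbon of a C-vinyl nitrile ylide, giving a 2-azatriene. The reactant `C[C:3]#[N+:10][CH-:2][C:9](OCC)=[C:4](C)[CH3:1]` is an open chain of C1, C4, C9, C2, N10 and C3. C9 carries the ethoxy group and is joined by a double bond to C4. C2 bears one hydrogen and the formal negative charge; N10 bears the formal positive charge and a triple bond to C3. The hydrogen that changes place is H1, one of the three on C1. The H1-C1 bond breaks and the H1-C3 bond forms. C1-C4 rises to a double bond. C9-C2 rises to a double bond. C4-C9 drops to a single bond. The product `[CH2:1]=[C:4](C)/[C:9](=[CH:2]\[N:10]=[CH:3]\C)OCC` has no formal charges: C1 is a terminal methylene carbon, and C3 bears the former H1, its methyl group and a double bond to the nitrogen. In the steps of this class one molecule passes through the saddle point; either barrier is a height above the reactant at its lowest located minimum; energies, harmonic frequencies and geometries are from B3LYP-D3(BJ)/def2-SVP, gas phase. No vibration is ever at rest; what all of them keep at absolute zero is the zero-point energy, and its change enters the barrier. This step's barrier is 14.2 kcal/mol in electronic energy and 12.2 kcal/mol with zero-point energy: a correction of -2.0 kcal/mol. The class is counted over 166 steps: their median correction is -2.2 kcal/mol, and four in five of them fall between -2.5 kcal/mol and -2.0 kcal/mol; the step told here lies at the upper end of that range. The class's lesson for a further step: electronic barrier less 2.2 kcal/mol for the barrier with zero-point energy; a margin of 0.3 kcal/mol covered at least four in five counted steps. What the median correction gives here, 12.0 kcal/mol, misses the computed 12.2 kcal/mol by 0.2 kcal/mol: inside the margin.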